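You are sitting where our forecaster sat: you see the structures, you know which bonds change, and you know the level and the medium, but you have no number from the calculation. Here is the step as drawn: `FC(F)(F)[C:6]([O:7][CH2:3][C:8](C1OCCO1)=[CH2:1])=[NH:9]>>FC(F)(F)[C:6](=[O:7])[NH:9][CH2:1][C:8](C1OCCO1)=[CH2:3]`.

As drawn, from left to right, this step is a [3,3]-sigmatropic rearrangement of an allylic imidate to an amide (the Overman type).

Read the structure from the left. The trifluoromethyl group stands on C6, and C6 carries O7 by a single bond and N9 by a double bond. O7 is tied to C3, C3 is tied to C8, and C8 holds the dioxolane ring and a double bond to C1. Which bonds must change? N9-C1 forms and O7-C3 breaks. C6-O7 rises to a double bond and C3-C8 rises to a double bond, while N9-C6 drops to a single bond and C8-C1 drops to a single bond.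

What would you forecast from that alone? The forecaster reasoned that the amide carbonyl would be much stronger than the imidate bonds it replaced. The forecaster argued that the trifluoromethyl group on C6 would pull electron density away. That pull should loosen the carbon-oxygen bond and lower the barrier. The dioxolane on C8 was thought to have a small effect on the barrier. The forecaster expected a thermally accessible barrier and committed to one figure for it.

And the saddle point? For that structure the forecaster pictured a stretched carbon-oxygen bond and a nitrogen-carbon bond that was only partly made. The forecaster reasoned that the leaving oxygen would accept partial negative charge better than the forming contact. It guessed a length for each of the two bonds. The forecaster expected both bonds to be about half formed and half broken, and it judged the transition state to be central.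

Now you can open the calculation. For everything that follows, unless the sentence names something else, read every energy as electronic energy at ωB97X-D/def2-TZVP on geometries from B3LYP-D3(BJ)/def2-SVP in the gas phase and every barrier as measured from the reactant at its lowest located minimum.

How high does the path climb? The calculation gives a 35.4 kcal/mol barrier at ωB97X-D/def2-TZVP//B3LYP-D3(BJ)/def2-SVP in the gas phase, in electronic energy, above the reactant at its lowest located minimum.

The blind forecast of 27.0 kcal/mol for the barrier in electronic energy above the reactant at its lowest located minimum at ωB97X-D/def2-TZVP//B3LYP-D3(BJ)/def2-SVP in the gas phase was 8.4 kcal/mol too low.

And the balance of the whole step? For that you have a reaction energy of -21.1 kcal/mol at ωB97X-D/def2-TZVP//B3LYP-D3(BJ)/def2-SVP in the gas phase, in electronic energy, between the reactant and the product, each at its lowest located minimum.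

What does the saddle point itself look like? The structure carries a single imaginary frequency of 386i cm-1. At the transition state the reacting atoms form a ring of six atoms, in a chair.

Take the forming bond. The optimised structures give an N9-C1 distance of 1.45 Å at the product end of the path and an N9-C1 distance of 2.24 Å at the transition state.

The forecast of 2.15 Å for N9-C1 was 0.09 Å too short, which counts as a hit.

Now the bond that breaks. Here you find an O7-C3 distance of 1.45 Å at the reactant end of the path and an O7-C3 distance of 2.02 Å at the transition state.

The forecast of 1.95 Å for O7-C3 was 0.07 Å too short, which counts as a hit.

That leaves the look of the transition state, and for it you need one definition: by bond order is meant the Wiberg bond order in the IAO basis, by charge the IAO charge, at B3LYP-D3(BJ)/def2-SVP. Start with the two bonds that form and break. The saddle point has N9-C1 with a bond order of 0.29 at the transition state and O7-C3 with a bond order of 0.35. Around the ring you then find C6-O7 with a bond order of 1.39 and C3-C8 with a bond order of 1.41. Beside them stand N9-C6 with a bond order of 1.55 and C8-C1 with a bond order of 1.50.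

How does that translate into progress? N9-C1 stands at 30% of its change in bond order, and O7-C3 stands at 61% of its change in bond order. Against the forecaster's guess that both would be about halfway, N9-C1 is less than half formed and O7-C3 is more than half broken. O7-C3 is further along than N9-C1 at the transition state, and along the path O7-C3 changes before N9-C1. As for the course of the step, the path runs in one stage. On average the two forming and breaking bonds stand at 45% of their change in bond order at the transition state.

The blind forecast that the transition state would be central holds: the saddle point is central.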